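`O=C[c:3]1nc[cH:7][n:2][n:1]1.COC(C[C:9]#[CH:8])OC`

Two bonds have to form, C3-C9 and C7-C8, and two have to break, C3-N1 and N2-C7, in `O=C[c:3]1nc[cH:7][n:2][n:1]1.COC(C[C:9]#[CH:8])OC>>COC(C[c:9]1[c:3](C=O)nc[cH:7][cH:8]1)OC.[N:2]#[N:1]`. As drawn, from left to right, this step is a Diels-Alder reaction of a triazine or pyridazine with an alkyne in which dinitrogen leaves in the same kinetic step. From the saddle point the path followed at this level leads down to the aromatic ring and dinitrogen and passes the bicyclic adduct's geometry without stopping at a minimum. Here partner A is `O=C[c:3]1nc[cH:7][n:2][n:1]1`, which bears N1, N2, C3 and C7, and partner B is `[CH:8]#[C:9]CC(OC)OC`, which bears C8 and C9. Partner A is a six-membered ring with three nitrogen atoms. On that ring, C3 carries the formyl group, C7 carries a hydrogen, and N1 and N2 are neighbours. Partner B is a terminal alkyne. Its end carbon C8 carries a hydrogen, and C9 carries a methylene group attached to a carbon with two methoxy groups. On the product side, C3, C7, C8 and C9 all stand in one ring, while N1 and N2 leave as dinitrogen. C3 and C9 end up as neighbours, so the formyl group and the side chain stand on adjacent ring atoms. The charges are IAO charges and the bond orders are of Wiberg's kind, in the IAO basis, at B3LYP-D3(BJ)/def2-SVP. Does one of the new bonds run ahead of the other at the saddle point? Do the two breaking bonds keep pace with them? Which partner gives electrons to the other, and what does it cost to bend each into shape? How high is the barrier, and where does the step end?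

For the two new bonds, C7-C8 at the transition state, 1.99 Å, is shorter than C3-C9, 2.49 Å. For the two old ring bonds, C3-N1 at the transition state, 1.38 Å, and N2-C7, 1.39 Å, are about the same. The starting ring has C3-N1 at 1.34 Å at the reactant end of the path and N2-C7 at 1.33 Å. How far has each bond come by this point? In bond orders, the bond order of C7-C8 at the transition state, 0.44, is larger than that of C3-C9, 0.22, and the bond order of C3-N1 at the transition state, 1.23, and that of N2-C7, 1.21, are about the same. Along the same scale, C7-C8 has covered 30% of the way to its product bond order at the transition state, and C3-C9 has covered 16% of the way to its product bond order. For the breaking bonds, C3-N1 has covered 14% of the way to its product bond order, and N2-C7 has covered 19% of the way to its product bond order. For the sequence, along the path C3-N1 and N2-C7 change together, and along the path C3-N1 lags behind C7-C8. Where does that place the saddle point? The four forming and breaking bonds have made 20% of their change in bond order on average at the transition state, and the saddle point is early. Seen over its whole course, the path runs in two stages through a single transition state, with no minimum between them. What moves in the imaginary mode? The saddle point has a single imaginary frequency of 493i cm-1, and of the stretching of the four forming and breaking bonds in the imaginary mode, C7-C8 makes up 78%.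

Among the frontier orbitals, the gap from the HOMO of partner B to the LUMO of partner A at B3LYP-D3(BJ)/def2-SVP, 4.4 eV, is smaller than the gap from the HOMO of partner A to the LUMO of partner B at B3LYP-D3(BJ)/def2-SVP, 8.0 eV. As for the electrons themselves, partner B has given up 0.12 e of charge at the transition state, and partner A has taken up 0.12 e of charge at the transition state.

Energies come next. Here the level is ωB97M-V/def2-TZVP//B3LYP-D3(BJ)/def2-SVP in the gas phase, energies are told in electronic energy with zero-point energy and a barrier is measured from the separated molecules, save where something else is named. For the cost of bending the two partners, the electronic distortion energy of partner A at B3LYP-D3(BJ)/def2-SVP in the gas phase, 22.2 kcal/mol, is larger than that of partner B, 14.4 kcal/mol. Against that cost stands an electronic interaction energy of -20.5 kcal/mol between the two distorted partners at the transition state at B3LYP-D3(BJ)/def2-SVP in the gas phase. The climb from the start comes out as a 23.3 kcal/mol barrier above the separated molecules, in electronic energy with zero-point energy at ωB97M-V/def2-TZVP//B3LYP-D3(BJ)/def2-SVP in the gas phase. The step ends at a reaction energy of -105.1 kcal/mol between the separate, relaxed molecules of the two sides, in electronic energy with zero-point energy at ωB97M-V/def2-TZVP//B3LYP-D3(BJ)/def2-SVP in the gas phase.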